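`CO[B:4](OC)[CH2:8][C:9](c1ccc(C#N)cc1)=[O:7]`

Start with the drawing. B4 carries two methoxy groups and is bonded to the methylene carbon C8. C8 is bonded to the carbonyl carbon C9, and C9 also bears a phenyl ring with a cyano group para to it. O7 is the carbonyl oxygen.

The step as drawn: `CO[B:4](OC)[CH2:8][C:9](c1ccc(C#N)cc1)=[O:7]>>CO[B:4](OC)[O:7][C:9](c1ccc(C#N)cc1)=[CH2:8]`.

As drawn, from left to right, this step is a 1,3-shift of boron from carbon to oxygen in an alpha-boryl ketone.

Reading the two sides: B4-O7 forms and B4-C8 breaks. C8-C9 rises to a double bond and C9-O7 drops to a single bond. In the product B4 carries three oxygens and C8 is a terminal methylene.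

From the structures alone, the forecaster reasoned that the new boron-oxygen bond would be far stronger than the boron-carbon bond it replaces. It expected the loss of the carbonyl double bond to cancel part of that gain. It thought the two methoxy groups would trim the gain further, and that the cyano-substituted ring would modestly stabilise the product. The forecaster concluded that the reaction would be clearly downhill. For the climb, it reasoned that the carbonyl oxygen would be well placed to coordinate boron, which would keep the path soft. It expected the methoxy groups to make boron less Lewis acidic, and it thought that would raise the barrier.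

Time to fix the convention: the level is ωB97M-V/def2-TZVP//B3LYP-D3(BJ)/def2-SVP in the gas phase and the energies are given in electronic energy, unless something else is named; a barrier is counted from the minimum at the reactant end of the path.

For the saddle point between the two ends, the calculation gives a 27.5 kcal/mol barrier in electronic energy above the minimum at the reactant end of the path at ωB97M-V/def2-TZVP//B3LYP-D3(BJ)/def2-SVP in the gas phase.

The blind forecast of 17.0 kcal/mol for the barrier in electronic energy above the minimum at the reactant end of the path at ωB97M-V/def2-TZVP//B3LYP-D3(BJ)/def2-SVP in the gas phase was 10.5 kcal/mol too low.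

The same saddle point carries several other figures, so go through them one kind of energy at a time. Next on the ladder comes a 25.4 kcal/mol barrier in electronic energy with zero-point energy above the minimum at the reactant end of the path at ωB97M-V/def2-TZVP//B3LYP-D3(BJ)/def2-SVP in the gas phase. One rung on stands a 25.2 kcal/mol barrier in enthalpy above the minimum at the reactant end of the path at ωB97M-V/def2-TZVP//B3LYP-D3(BJ)/def2-SVP in the gas phase. The following rung holds a 26.3 kcal/mol barrier in free energy (harmonic, 1 atm) above the minimum at the reactant end of the path at ωB97M-V/def2-TZVP//B3LYP-D3(BJ)/def2-SVP in the gas phase. A different treatment of the vibrations gives a 25.9 kcal/mol barrier in free energy (low modes after Grimme, 1 atm) above the minimum at the reactant end of the path at ωB97M-V/def2-TZVP//B3LYP-D3(BJ)/def2-SVP in the gas phase.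

The standard state is the reference concentration at which a free energy is quoted; for dissolved species it is a molar concentration, for gases a pressure.

On the molar scale, the harmonic treatment gives a 26.3 kcal/mol barrier in free energy (harmonic, 1 M) above the minimum at the reactant end of the path at ωB97M-V/def2-TZVP//B3LYP-D3(BJ)/def2-SVP in the gas phase. The Grimme treatment gives a 25.9 kcal/mol barrier in free energy (low modes after Grimme, 1 M) above the minimum at the reactant end of the path at ωB97M-V/def2-TZVP//B3LYP-D3(BJ)/def2-SVP in the gas phase.

Now hold the structures and vary the method.

Keeping the structures of the saddle point and of the minima on both sides as B3LYP-D3(BJ)/def2-SVP gave them, the barrier in electronic energy above the minimum at the reactant end of the path in the gas phase is 29.7 kcal/mol at B3LYP-D3(BJ)/def2-SVP, 30.4 kcal/mol at B3LYP-D3(BJ)/def2-TZVP, 31.5 kcal/mol at ωB97X-D/6-311+G(d,p), 29.7 kcal/mol at ωB97X-D/def2-TZVP and 27.5 kcal/mol at ωB97M-V/def2-TZVP.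

Staying with the same functional, in electronic energy in the gas phase, the change from B3LYP-D3(BJ)/def2-SVP to B3LYP-D3(BJ)/def2-TZVP//B3LYP-D3(BJ)/def2-SVP moves the barrier, counted from the minimum at the reactant end of the path, by 0.7 kcal/mol, which counts as about the same. Switching functional and basis set, in electronic energy in the gas phase, the change from B3LYP-D3(BJ)/def2-SVP to ωB97X-D/6-311+G(d,p)//B3LYP-D3(BJ)/def2-SVP raises the barrier, counted from the minimum at the reactant end of the path, by 1.8 kcal/mol. In the third comparison, in electronic energy in the gas phase, the change from B3LYP-D3(BJ)/def2-SVP to ωB97X-D/def2-TZVP//B3LYP-D3(BJ)/def2-SVP moves the barrier, counted from the minimum at the reactant end of the path, by 0.0 kcal/mol, which counts as about the same.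

That leaves where the step leads.

The product end sits at a -10.4 kcal/mol reaction energy in electronic energy between the minima at the two ends of the path at B3LYP-D3(BJ)/def2-SVP in the gas phase.

The step closes with a -10.5 kcal/mol reaction energy in electronic energy between the minima at the two ends of the path at ωB97M-V/def2-TZVP//B3LYP-D3(BJ)/def2-SVP in the gas phase.

The blind forecast of -20.0 kcal/mol for the reaction energy in electronic energy between the minima at the two ends of the path at ωB97M-V/def2-TZVP//B3LYP-D3(BJ)/def2-SVP in the gas phase was 9.5 kcal/mol too low.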